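`COC(=O)c1cc[n:7][c:8]([N:4]=[N+:6]=[N-:9])c1`

The pyridine ring of the reactant carries two groups: the azide group on C8, attached through N4, and a methyl ester group on a ring carbon one atom further round, with a hydrogen-bearing ring carbon between the two substituted positions. C8 is also bonded directly to the ring nitrogen N7, which bears no substituent and keeps its lone pair. The reaction as drawn is `COC(=O)c1cc[n:7][c:8]([N:4]=[N+:6]=[N-:9])c1>>COC(=O)c1cc[n:7]2[c:8](c1)[n:4][n:6][n:9]2`. Reactant and product are isomers: no atom enters or leaves, and everything happens within one molecule. The azide chain runs from C8 through N4 and N6 to the terminal N9. As drawn, N6 carries a formal positive charge and N9 a formal negative charge, while N7 carries no formal charge. The path from N9 through N6, N4 and C8 ends at N7, so a bond between N9 and N7 closes a ring. The product has a five-membered ring of four nitrogens and one carbon, fused to the six-membered ring of the pyridine. N7 and C8 belong to both rings, and N7 now has three ring bonds. N7-N9 is the one new bond of the step, and no bond breaks as drawn. The other changes lie in the bonds of the former azide chain, whose atoms all become ring atoms of the tetrazole. The formal charges of the reactant are absent from the product as drawn. The methyl ester group stands unchanged on both sides of the reaction.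

Each number in a solvent rests on single points at the gas-phase geometries, in electronic energy at B3LYP-D3(BJ)/def2-SVP, and is set against the gas phase; the barrier is counted from the minimum at the reactant end of the path; up to 0.5 kcal/mol counts as about the same. In the calculation, the ring closure has a barrier of 20.8 kcal/mol in the gas phase. Acetonitrile lowers the barrier by 1.2 kcal/mol in the conductor-like model and lowers it by 2.0 kcal/mol in SMD. Toluene lowers the barrier by 0.6 kcal/mol in the conductor-like model and lowers it by 1.3 kcal/mol in SMD. In the conductor-like model the barrier comes out 0.6 kcal/mol lower in acetonitrile than in toluene. The charges are IAO charges. The labelled atoms are the ring nitrogen N7, the ring carbon C8 and the azide nitrogens N4, N6 and N9, where N7-N9 forms, C8-N4 gains double-bond character and N6-N9 loses double-bond character. The labelled atoms bear 0.35 e less charge, whatever its sign, at the transition state than at the reactant end of the path. Of every 100 steps computed alike whose labelled atoms bear over 0.10 e less charge, signs aside, at the transition state, acetonitrile in the conductor-like model lowers the barrier in 31, leaves it about the same in 37 and raises it in 32: this step is one of the 31 with the lower barrier; in SMD acetonitrile lowers this step's barrier.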